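`[CH:4]#[N+:3][O-:2].COC[C:8](C(F)F)=[O:6]`

What happens to this ring closure when the hydrogen on C4 is replaced by bromine?

Look at the ring of five atoms in which the bonds change. Three of them, C4, N3 and O2, come from `[CH:4]#[N+:3][O-:2]`; the other two, C8 and O6, come from `COC[C:8](C(F)F)=[O:6]`. The reaction as drawn is `[CH:4]#[N+:3][O-:2].COC[C:8](C(F)F)=[O:6]>>COC[C@@:8]1(C(F)F)[O:2][N:3]=[CH:4][O:6]1`. Two bonds form, C4-O6 and O2-C8, while N3-C4 drops from a triple to a double bond and O6-C8 drops to a single bond. The second reaction has the same ring and the same partner: `Br[C:4]#[N+:3][O-:2].COC[C:8](C(F)F)=[O:6]>>COC[C@@:8]1(C(F)F)[O:2][N:3]=[C:4](Br)[O:6]1`. The one change is the bromine on C4. That carbon is an end of the new bond C4-O6, and O2 sits two bonds away from it.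

That opens some questions. How high is the barrier in each case? What happens at C4-O6 in each transition state? And what about O2-C8, at the other end of the partner?

Start with the energy. Barriers are counted from the separated molecules; unless something else is named they are given in electronic energy, in the gas phase, at ωB97M-V/def2-TZVP//B3LYP-D3(BJ)/def2-SVP. Set side by side, from the hydrogen member to the bromo member the barrier in electronic energy above the separated molecules at ωB97M-V/def2-TZVP//B3LYP-D3(BJ)/def2-SVP in the gas phase goes down by 4.2 kcal/mol, from 12.8 kcal/mol to 8.6 kcal/mol.

Go to the transition states next, and begin at the carbon that carries the change. In the optimised structures, C4-O6 at the transition state of the bromo member, 2.04 Å, is longer than that bond at the transition state of the hydrogen member, 1.99 Å.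

The other new bond comes next. Inside the hydrogen member, O2-C8 at the transition state of the hydrogen member, 2.08 Å, is longer than C4-O6, 1.99 Å. Inside the bromo member, C4-O6 at the transition state of the bromo member, 2.04 Å, and O2-C8, 2.07 Å, are about the same.

How far has each bond come on its way from the reactants to the product? Bond orders are Wiberg bond orders in the IAO basis, at B3LYP-D3(BJ)/def2-SVP. Comparing the pair, the two members are about the same in the O2-C8 distance, the share of its change in bond order that C4-O6 has made and the share of its change in bond order that O2-C8 has made, all at the transition state. Counting by those bond orders, O2-C8 and C4-O6 are about equally far along at the transition state of the hydrogen member. As for the place of the saddle point on the path, the transition state is early in both members.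

Where does each step end? The reaction energy in electronic energy between the separate, relaxed molecules of the two sides at ωB97M-V/def2-TZVP//B3LYP-D3(BJ)/def2-SVP in the gas phase for the bromo member, -47.2 kcal/mol, is lower than that for the hydrogen member, -41.6 kcal/mol.

Finally, a look back at the barriers: the barrier in electronic energy above the separated molecules at B3LYP-D3(BJ)/def2-SVP in the gas phase for the hydrogen member, 10.3 kcal/mol, is higher than that for the bromo member, 6.2 kcal/mol.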